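The question is how high the barriers are on the four paths that lead from `Cl/[CH:3]=[CH:9]/[CH:6]=[CH2:8]` and `CO/[CH:5]=[CH:1]/C=O` to a six-membered ring, and in what their transition states differ.

The starting structures are the same on all four paths; the paths differ in which atoms pair up and in the name, endo or exo, that each goes by. In the diene, C3 carries the chlorine atom and C8 is the methylene end, with C9 and C6 between them. In the other molecule, C5 carries the methoxy group and C1 the formyl group. Each end of the diene bonds to one of these two carbons, and that leaves two pairings. The meta paths form C8-C1 and C3-C5, as in `Cl/[CH:3]=[CH:9]/[CH:6]=[CH2:8].CO/[CH:5]=[CH:1]/C=O>>CO[C@H:5]1[C@H:3](Cl)[CH:9]=[CH:6][CH2:8][C@@H:1]1C=O`. The ortho paths form C8-C5 and C3-C1, as in `Cl/[CH:3]=[CH:9]/[CH:6]=[CH2:8].CO/[CH:5]=[CH:1]/C=O>>CO[C@H:5]1[CH2:8][CH:6]=[CH:9][C@@H:3](Cl)[C@@H:1]1C=O`. On every path C6-C9 rises to a double bond, while C8-C6 and C9-C3 drop to single bonds, and so does the bond between C1 and C5. The endo meta path ends in `CO[C@H]1[C@H](Cl)C=CC[C@@H]1C=O`, the exo ortho path in `CO[C@H]1CC=C[C@@H](Cl)[C@@H]1C=O`, the exo meta path in `CO[C@@H]1[C@H](Cl)C=CC[C@H]1C=O` and the endo ortho path in `CO[C@H]1CC=C[C@H](Cl)[C@@H]1C=O`. At each transition state the reacting atoms form a ring of six atoms and the diene is s-cis.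

The open questions are these. How far have the two new bonds come at each transition state? How high is each barrier? How evenly do the two new bonds form on each path?

By bond order is meant the Wiberg bond order in the IAO basis, at B3LYP-D3(BJ)/def2-SVP. Take the endo meta path, with the chlorine-bearing C3 bonding to the methoxy-bearing C5. C3-C5 has made 39% of its change in bond order at the transition state of the endo meta path, and C8-C1 has made 35% of its change in bond order. On average the two forming bonds stand at 37% of their change in bond order.

The exo ortho path pairs the methylene end C8 with the methoxy-bearing C5, and C3 with the formyl-bearing C1. C8-C5 has made 52% of its change in bond order at the transition state of the exo ortho path, and C3-C1 has made 26% of its change in bond order. On average the two forming bonds stand at 39% of their change in bond order.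

The exo meta path has the pairing of the endo meta path under the other name. C8-C1 has made 38% of its change in bond order at the transition state of the exo meta path, and C3-C5 has made 45% of its change in bond order. On average the two forming bonds stand at 41% of their change in bond order.

The endo ortho path has the pairing of the exo ortho path, again under the other name. C8-C5 has made 54% of its change in bond order at the transition state of the endo ortho path, and C3-C1 has made 23% of its change in bond order. On average the two forming bonds stand at 38% of their change in bond order.

Now the heights. The level is ωB97M-V/def2-TZVP//B3LYP-D3(BJ)/def2-SVP in the gas phase and the energies are given in electronic energy, unless something else is named; a barrier is counted from the separated molecules. The four paths stand in rising order of the barrier in electronic energy above the separated molecules at ωB97M-V/def2-TZVP//B3LYP-D3(BJ)/def2-SVP in the gas phase: the endo meta path, 23.5 kcal/mol, and the endo ortho path, 23.8 kcal/mol, and the exo ortho path, 24.3 kcal/mol, about the same; the exo meta path, 25.5 kcal/mol. The series spans a range of 2.0 kcal/mol between the lowest and the highest value of the barrier in electronic energy above the separated molecules at ωB97M-V/def2-TZVP//B3LYP-D3(BJ)/def2-SVP in the gas phase in the series. For the two endo paths, the barrier in electronic energy above the separated molecules at ωB97M-V/def2-TZVP//B3LYP-D3(BJ)/def2-SVP in the gas phase of the endo ortho path and that of the endo meta path lie 0.3 kcal/mol apart, which counts as about the same. The endo meta path and the endo ortho path lie too close to name a winner.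

Each exo path can be set beside the endo meta path as well. The barrier in electronic energy above the separated molecules at ωB97M-V/def2-TZVP//B3LYP-D3(BJ)/def2-SVP in the gas phase of the exo ortho path and that of the endo meta path lie 0.8 kcal/mol apart, which counts as about the same. The barrier in electronic energy above the separated molecules at ωB97M-V/def2-TZVP//B3LYP-D3(BJ)/def2-SVP in the gas phase of the exo meta path lies 2.0 kcal/mol above that of the endo meta path.

What of the two sides of the reaction? On this count the paths run in rising order of the reaction energy in electronic energy between the separate, relaxed molecules of the two sides at ωB97M-V/def2-TZVP//B3LYP-D3(BJ)/def2-SVP in the gas phase: the exo meta path, -38.5 kcal/mol, and the exo ortho path, -38.1 kcal/mol, and the endo ortho path, -37.9 kcal/mol, and the endo meta path, -37.5 kcal/mol, about the same.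

How evenly do the two new bonds form at the four saddle points? The calculation orders them in rising order of the synchronicity at the transition state: the endo ortho path, 0.59; the exo ortho path, 0.67; the exo meta path, 0.91, and the endo meta path, 0.95, about the same.

Which new bond has come further on the ortho paths? C8-C5 is further along than C3-C1 at the transition state of the exo ortho path, and C8-C5 is further along than C3-C1 at the transition state of the endo ortho path.

Where does each saddle point stand on the way from the starting structures to the ring? The transition state of the endo meta path is early, and the transition state of the exo ortho path is early. The transition state of the endo ortho path is early, and the transition state of the exo meta path is central.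

One last comparison remains, path by path. The endo meta path has a 16.2 kcal/mol barrier in electronic energy above the separated molecules at B3LYP-D3(BJ)/def2-SVP in the gas phase on the endo meta path. The exo ortho path has a 17.1 kcal/mol barrier in electronic energy above the separated molecules at B3LYP-D3(BJ)/def2-SVP in the gas phase on the exo ortho path. The exo meta path has a 19.1 kcal/mol barrier in electronic energy above the separated molecules at B3LYP-D3(BJ)/def2-SVP in the gas phase on the exo meta path. The endo ortho path has a 17.0 kcal/mol barrier in electronic energy above the separated molecules at B3LYP-D3(BJ)/def2-SVP in the gas phase on the endo ortho path.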